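The moving part is the bond that attaches a benzene ring bearing chloro and benzyloxy groups to the rest of each scaffold. In each the step is a biaryl-type turn through the plane. These notes draw on a single source for every structure and energy. A neural network potential named OrbMol v2 produced both energies and geometries.

First up is molecule A: `c1c(cccc1)CO[c:4]1[c:8](-[c:2]2[c:5](-[c:3]3cc(cc(c3)NC(C(C)C)=O)C(=O)O)ccc[cH:1]2)[cH:7]c(Cl)cc1`. Its bond C2-C8 links a central benzene ring to the chloro benzyloxy ring, where the chloro group sits para to the benzyloxy group. The central ring holds a further benzene ring through C3-C5, and that outer ring carries a carboxylic acid and an isobutyrylamino group, both meta to C3. Around C2-C8 of molecule A, C1 bears a hydrogen, C5 bears an aryl ring, C7 bears a hydrogen and C4 bears an ether oxygen. Going through the plane brings C5 of molecule A past C7 and C1 past C4. The angle between the two ring planes of molecule A moves from about 75° through 0° at the transition state to about 90°. The group joined through C3-C5 of molecule A turns as well. On the edge where C5 of molecule A faces C7, the closest contact at the saddle point is C3···H7 at 2.09 Å.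

Next is molecule B: `c1c(CO[c:12]2ccc([cH:15][c:10]2-[c:9]2[cH:16]cc(C)[n:13]2-[c:11]2cc(ccc2OCC)C(=O)O)Cl)cccc1`. Here C9-C10 links the chloro benzyloxy ring to a pyrrole ring with a methyl group on its other carbon beside N13. Through N13-C11 the pyrrole carries a benzene ring with an ethoxy group ortho to C11 and a carboxylic acid meta to it. Of the four atoms beside the axis of molecule B, C12 bears an ether oxygen, C15 bears a hydrogen, N13 bears an aryl ring and C16 bears a hydrogen. In the flat form of molecule B N13 lines up with C15, and C16 with C12. The twist about C9-C10 of molecule B is about 45° in the first minimum, 4° at the transition state and about 50° in the second minimum. Where N13 of molecule B passes C15, the nearest approach is C11···H15 at 2.22 Å.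

Then comes molecule C: `c1c[c:24](cc(C(O)=O)c1)-[c:18]1[c:21]([cH:19]cnc1)-[c:17]1[cH:20]c(Cl)cc[c:23]1OCc1ccccc1`. Its bond C21-C17 links the chloro benzyloxy ring to a pyridine ring whose nitrogen sits para to C21. Through C24-C18 the pyridine holds a benzene ring with a carboxylic acid meta to C24. Of the four atoms beside the axis of molecule C, C18 bears an aryl ring, C19 bears a hydrogen, C23 bears an ether oxygen and C20 bears a hydrogen. At the saddle point C18 of molecule C faces C20 and C19 faces C23. The twist about C21-C17 of molecule C goes from about 85° in the first minimum to 0° in the transition structure and to about 60° in the second minimum. C24-C18 of molecule C turns as well on the way. On the edge where C18 of molecule C faces C20, the closest contact at the saddle point is C24···H20 at 2.12 Å.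

Now for the comparison across the set. These molecules differ in more than the groups beside the axis. How do the barriers rank? The potential was trained to match ωB97M-V with def2-TZVPD. Time to turn to the energies. The measure is gas-phase electronic energy, from the first minimum. The computation gives a barrier of 17.4 kcal/mol for molecule A and a climb of 6.6 kcal/mol to the saddle point for molecule B. It also gives a saddle point 12.3 kcal/mol above the start for molecule C. A single starting conformer stands behind each barrier. Counted from the start, the final form of molecule A is 2.4 kcal/mol higher. Counted from the start, the final form of molecule B is 2.3 kcal/mol higher. End minus start of molecule C comes to 0.8 kcal/mol, and the two count as level. Each molecule has one located transition state here, and more may exist. Setting the barriers side by side settles the ranking. From the lowest barrier to the highest the order is molecule B, molecule C, molecule A.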